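`CO/[CH:6]=[CH:7]/[CH2:8][O:3][C:1](SC)=[S:2]`

How high is the barrier for this rearrangement, and how far does that number differ from one level of theory to another?

The bonds to look at are S2-C6, which has to form, and O3-C8, which has to break, in the step `CO/[CH:6]=[CH:7]/[CH2:8][O:3][C:1](SC)=[S:2]>>CO[C@@H:6]([CH:7]=[CH2:8])[S:2][C:1](SC)=[O:3]`. Read the left side atom by atom. C1 carries a methylthio group, a double bond to S2 and a single bond to O3. O3 is bonded to the methylene carbon C8, C8 is joined to C7, and C7 is double-bonded to C6, which bears the methoxy group. Now read the right side. S2 is bonded to C6, and C6 holds the methoxy group and a vinyl group made of C7 and C8. C1 keeps its methylthio group. The double bonds shift as well. C1-O3 rises to a double bond and S2-C1 drops to a single bond. In the carbon chain, C8-C7 rises to a double bond and C7-C6 drops to a single bond.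

The step drawn here, read from left to right, is a [3,3] rearrangement of an O-allylic thiono compound to the S-allylic thiolo compound, drawn as one step.

The saddle point and the minima on both sides of it were optimised at B3LYP-D3(BJ)/def2-SVP. At that saddle point the reacting atoms form a ring of six atoms, S2, C1, O3, C8, C7 and C6, and the ring is a chair. Every other level that appears below is a single point on those structures. Two questions stand open. What does going to another level do to the barrier? And how high is the barrier at each level?

Energies are given in electronic energy at B3LYP-D3(BJ)/def2-SVP in the gas phase and a barrier is counted from the reactant at its lowest located minimum, unless something else is named. Take the shifts ahead of the barriers, each one counted from the level of the geometries. Going from B3LYP-D3(BJ)/def2-SVP to M06-2X/6-311+G(d,p)//B3LYP-D3(BJ)/def2-SVP, in electronic energy in the gas phase, raises the barrier, counted from the reactant at its lowest located minimum, by 5.4 kcal/mol. Then, on the same structures, going from B3LYP-D3(BJ)/def2-SVP to ωB97M-V/def2-TZVP//B3LYP-D3(BJ)/def2-SVP, in electronic energy in the gas phase, raises the barrier, counted from the reactant at its lowest located minimum, by 5.3 kcal/mol. The last two levels share a functional and differ in basis set. Going from B3LYP-D3(BJ)/def2-SVP to ωB97X-D/def2-SVP//B3LYP-D3(BJ)/def2-SVP, in electronic energy in the gas phase, raises the barrier, counted from the reactant at its lowest located minimum, by 7.0 kcal/mol. For its partner, going from B3LYP-D3(BJ)/def2-SVP to ωB97X-D/def2-TZVP//B3LYP-D3(BJ)/def2-SVP, in electronic energy in the gas phase, raises the barrier, counted from the reactant at its lowest located minimum, by 5.6 kcal/mol.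

Now the barriers themselves, level by level in that same order. With the saddle point and the minima on both sides kept as optimised at B3LYP-D3(BJ)/def2-SVP, the barrier in electronic energy above the reactant at its lowest located minimum in the gas phase comes to 19.5 kcal/mol at B3LYP-D3(BJ)/def2-SVP, 24.9 kcal/mol at M06-2X/6-311+G(d,p), 24.8 kcal/mol at ωB97M-V/def2-TZVP, 26.5 kcal/mol at ωB97X-D/def2-SVP and 25.1 kcal/mol at ωB97X-D/def2-TZVP.

And what separates the two ends of the step? From `CO/C=C/COC(=S)SC` to `C=C[C@H](OC)SC(=O)SC` the calculation has a -7.7 kcal/mol reaction energy in electronic energy between the reactant and the product, each at its lowest located minimum at B3LYP-D3(BJ)/def2-SVP in the gas phase. Beside it stands a -7.9 kcal/mol reaction energy in electronic energy between the reactant and the product, each at its lowest located minimum at M06-2X/6-311+G(d,p)//B3LYP-D3(BJ)/def2-SVP in the gas phase. Then comes a -9.1 kcal/mol reaction energy in electronic energy between the reactant and the product, each at its lowest located minimum at ωB97M-V/def2-TZVP//B3LYP-D3(BJ)/def2-SVP in the gas phase. Next in the sequence stands a -6.6 kcal/mol reaction energy in electronic energy between the reactant and the product, each at its lowest located minimum at ωB97X-D/def2-SVP//B3LYP-D3(BJ)/def2-SVP in the gas phase. The sequence closes with a -8.7 kcal/mol reaction energy in electronic energy between the reactant and the product, each at its lowest located minimum at ωB97X-D/def2-TZVP//B3LYP-D3(BJ)/def2-SVP in the gas phase.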